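At the reactant end of the path, before anything has started to change, there is one molecule: a benzene ring that carries a five-membered heterocycle on one carbon and a methoxymethyl group on the carbon next door. The step as drawn is `COCc1cccc[c:6]1-[c:1]1[n:5][o:3][c:2](=O)[o:8]1>>COCc1cccc[c:6]1[N:5]=[C:1]=[O:8].O=[C:2]=[O:3]`. As drawn, from left to right, this step is a loss of carbon dioxide from a dioxazolone to an isocyanate (the Lossen type).

Start with the heterocycle and walk around it. C1 is the carbon joined to the benzene ring, and its link to the ring runs through C6. From C1 the path goes to the nitrogen N5, then to the oxygen O3, then to the carbonyl carbon C2, then to the oxygen O8, and back to C1. C2 holds three oxygens: O3 and O8 in the ring, and the unlabelled carbonyl oxygen outside it. No hydrogen sits on any atom of the heterocycle.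

Now the benzene side. C6 has two neighbours in the benzene ring. One carries a hydrogen. The other carries the methoxymethyl group, a methylene joined through an ether oxygen to a methyl group. That group is bonded to neither C1 nor N5, and it has no labelled atom and no listed bond.

Four drawn bonds change. C6-N5 forms, and it is the one new bond. C6-C1 breaks, which takes the benzene ring off C1 and puts it on the nitrogen. N5-O3 breaks, and C2-O8 breaks, which opens the heterocycle at two places. Two further bonds are drawn with a new order: C1-O8 rises to a double bond, and O3-C2 rises to a double bond.

The pieces that leave are easy to read from there. C2 departs with O3 and its carbonyl oxygen as carbon dioxide, `O=C=O`. N5 keeps C1 as a neighbour, and C1 keeps O8, which gives the chain of nitrogen, carbon and oxygen in the isocyanate `COCc1cccc[c:6]1[N:5]=[C:1]=[O:8]`. On the benzene ring of that product, C6 bears the nitrogen, and the methoxymethyl group stands on the adjacent carbon, exactly where it stood in the reactant.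

How far a bond has come means the share that it has made of its change in Wiberg bond order between the path's two ends; energies are electronic, at B3LYP-D3(BJ)/def2-SVP, in the gas phase, counted from the minimum at the reactant end of the path. The step has a barrier of 39.4 kcal/mol and a reaction energy of -49.5 kcal/mol. At the saddle point C6-N5 measures 2.12 Å (bond order 0.20), C6-C1 measures 1.53 Å (bond order 0.83), N5-O3 measures 1.97 Å (bond order 0.33) and C2-O8 measures 2.03 Å (bond order 0.25). The 65 steps of its class, computed alike, have a median of 45% for how far the four forming and breaking bonds have come at the saddle point, and eight of ten lie between 44% and 46%; here it is 46% on the mean: this step lies at the upper edge of that span, within a point of its end. These steps split at their median reaction energy, -46.0 kcal/mol: the more downhill half has its saddle points at a median of 45%, the other half at 46%: within a point of each other: in this class the two halves do not part; this step is of the more downhill half. Its class beside two others computed alike, in the order of their median reaction energies; each gives that median and the median of how far the bonds have come at the saddle points: this step's own class, 65 steps: -46.0 kcal/mol, 45%; 434 steps of the kind a 1,3-dipolar cycloaddition of an azide to an alkene: -21.0 kcal/mol, 35%; 34 steps of the kind a Nazarov cyclisation: -2.8 kcal/mol, 45%. In this step's class the bonds have come within one point of the class's median in eight of ten or more of the steps: so much to allow for on a next step of the class.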